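`CC[C:9]#[N+:4][CH2-:8].CC[CH:7]=[C:6](C)C`

What can be read off before anything is computed? One reactant is the same throughout, `[CH2-:8][N+:4]#[C:9]CC`. Its methylene end C8 bears the formal negative charge, its nitrogen N4 the formal positive charge, and C9 carries an ethyl group. The other reactant is an alkene with a double bond between C6 and C7. C6 bears two methyl groups in all five members, and C7 bears one hydrogen and the group that varies. The ethyl member shows the event as drawn: `CC[C:9]#[N+:4][CH2-:8].CC[CH:7]=[C:6](C)C>>CC[C:9]1=[N:4][CH2:8][C@@H:7](CC)[C:6]1(C)C`. The product `CC[C:9]1=[N:4][CH2:8][C@@H:7](CC)[C:6]1(C)C` holds a five-membered ring. Two bonds form, C9-C6 and C8-C7, C6-C7 drops to a single bond, and N4-C9 drops from a triple to a double bond.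

What then differs from member to member? Only the group on C7, and that group stands on a reacting atom, the carbon that C8 bonds to. Sorted by the atom that ties the group to C7, the members make three sets. That atom is carbon in the ethyl member `CC[CH:7]=[C:6](C)C`, the trifluoroacetyl member `C[C:6](C)=[CH:7]C(=O)C(F)(F)F` and the trifluoromethyl member `C[C:6](C)=[CH:7]C(F)(F)F`. It is oxygen in the trifluoromethoxy member `C[C:6](C)=[CH:7]OC(F)(F)F` and nitrogen in the nitro member `C[C:6](C)=[CH:7][N+](=O)[O-]`. Three of the five groups carry three fluorine atoms each, and none of those fluorines sits on C7 itself.

What would the barriers do, judged from these drawings alone? The forecaster reasoned that donation from the filled orbital of the reactant with C8 and C9 into the empty orbital of the alkene would govern the step. The forecaster argued that anything lowering that empty orbital would lower the barrier. It expected the lowest barrier from the nitro group as the strongest acceptor here. The trifluoroacetyl group should come next as a conjugated acceptor reinforced by its three fluorines. The trifluoromethyl group should sit in the middle, since it would withdraw only inductively. The forecaster reasoned that the oxygen of the trifluoromethoxy group would pull inductively and also donate a lone pair, which would largely cancel the activation. That barrier should stand above the trifluoromethyl case and a little below the ethyl case. The ethyl group should give the highest barrier, because it would make the alkene the poorest partner.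

A test needs one footing for all five energies: the setting, unless another is named: electronic energy, ωB97M-V/def2-TZVP//B3LYP-D3(BJ)/def2-SVP, the gas phase, with a barrier measured from the separated molecules. The blind forecast that the barriers would rise in the order the nitro member, the trifluoroacetyl member, the trifluoromethyl member, the trifluoromethoxy member and the ethyl member does not hold: in rising order of the barrier in electronic energy above the separated molecules at ωB97M-V/def2-TZVP//B3LYP-D3(BJ)/def2-SVP in the gas phase: the trifluoroacetyl member, -2.6 kcal/mol; the nitro member, 0.5 kcal/mol; the trifluoromethyl member, 3.6 kcal/mol; the trifluoromethoxy member, 8.4 kcal/mol; the ethyl member, 9.6 kcal/mol. The calculation puts the whole spread at a range of 12.2 kcal/mol between the lowest and the highest value of the barrier in electronic energy above the separated molecules at ωB97M-V/def2-TZVP//B3LYP-D3(BJ)/def2-SVP in the gas phase in the series.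

Which geometry belongs with these barriers? A barrier alone names no atom. The distances at the saddle point are the next thing to look at. The optimised structures have C9-C6 measuring 2.39 Å at the transition state of the ethyl member, C9-C6 measuring 2.31 Å at the transition state of the trifluoroacetyl member and C9-C6 measuring 2.37 Å at the transition state of the trifluoromethoxy member. Beside these stand C9-C6 measuring 2.28 Å at the transition state of the nitro member and C9-C6 measuring 2.35 Å at the transition state of the trifluoromethyl member. Does the barrier go along with the C9-C6 distance at the transition state?

Among the five members, in every pair that differs in both, the lower barrier in electronic energy above the separated molecules at ωB97M-V/def2-TZVP//B3LYP-D3(BJ)/def2-SVP in the gas phase goes with the shorter C9-C6 distance at the transition state; in three further pairs the barrier differs though that distance does not.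

The other new bond is C8-C7. In the calculation, in rising order of the length of C8-C7 at the transition state: the trifluoromethoxy member, 2.48 Å; the ethyl member, 2.53 Å; the trifluoromethyl member, 2.61 Å; the nitro member, 2.76 Å; the trifluoroacetyl member, 2.87 Å. And how does the barrier go with the C8-C7 distance at the transition state?

Among the five members, in nine of the ten pairs that differ in both, the lower barrier in electronic energy above the separated molecules at ωB97M-V/def2-TZVP//B3LYP-D3(BJ)/def2-SVP in the gas phase goes with the longer C8-C7 distance at the transition state, in the other one with the shorter.

How far each bond has come is a separate question from its length, and here the bond orders are of Wiberg's kind, in the IAO basis, at B3LYP-D3(BJ)/def2-SVP. Measured that way, in rising order of the share of its change in bond order that C8-C7 has made at the transition state: the trifluoroacetyl member, 9%, and the nitro member, 13%, about the same; the trifluoromethyl member, 20%, and the ethyl member, 24%, and the trifluoromethoxy member, 24%, about the same. For the bond at C6, C9-C6 has made 24% of its change in bond order at the transition state of the ethyl member, and C9-C6 has made 28% of its change in bond order at the transition state of the nitro member. Among the others, C9-C6 has made 25% of its change in bond order at the transition state of the trifluoromethyl member, C9-C6 has made 25% of its change in bond order at the transition state of the trifluoroacetyl member and C9-C6 has made 25% of its change in bond order at the transition state of the trifluoromethoxy member.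

What is particular to single members? C9-C6 is further along than C8-C7 at the transition state of the nitro member, and at the transition state of the trifluoroacetyl member, C8-C7 is less advanced than C9-C6. At the transition state of the ethyl member, C8-C7 and C9-C6 are about equally far along, and at the transition state of the trifluoromethoxy member, C9-C6 and C8-C7 are about equally far along. Where on the path do the five saddle points sit? The transition state is early in all five members.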